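Which bonds change in `CO[C:7]1=[CH:9][C:4](=O)[C@H:2]1C(F)F>>CO/[C:7]([CH:9]=[C:4]=O)=[CH:2]/C(F)F`, and how high is the barrier of this step?

As drawn, from left to right, this step is an electrocyclic ring opening of a cyclobutenone to a vinylketene.

The bond that has to be broken is C4-C2, and no bond has to be made between atoms that were unbonded; the other three changes are changes of order between atoms that stay joined. C4-C2 breaks. C4-C9 rises to a double bond. C7-C2 rises to a double bond. C9-C7 drops to a single bond.

The reactant is a ring of four carbon atoms. Going round it, C2 is joined to C4, C4 to C9, C9 to C7 and C7 back to C2. C4 is the carbonyl carbon of the ring. C9 bears one hydrogen. C7 bears the methoxy group through its oxygen. C2 is the saturated ring atom: it bears one hydrogen and the difluoromethyl group, and it is drawn as a stereocentre of defined configuration.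

The product is an open chain. New in it is the ketene unit, in which C4 bears its oxygen and a double bond to C9. Also new is the double bond between C7 and C2, drawn with the methoxy group on C7 and the difluoromethyl group on C2 on opposite sides. C2 is no longer a stereocentre. No bond inside the methoxy group or the difluoromethyl group changes, and the bond from C4 to its oxygen is drawn double on both sides.

Gas phase, electronic energies, barriers from the reactant at its lowest located minimum; the geometries come from B3LYP-D3(BJ)/def2-SVP.

This step's barrier reads 23.1 kcal/mol at B3LYP-D3(BJ)/def2-SVP and 25.5 kcal/mol at ωB97M-V/def2-TZVP, a move by +2.4 kcal/mol.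

The 578 steps of its class computed alike show +3.4 kcal/mol in the median for that change, eight of ten between +2.4 kcal/mol and +4.4 kcal/mol: this step lies at the lower edge of that span.

A next step of this class computed alike: its barrier at B3LYP-D3(BJ)/def2-SVP plus the class's median, give or take 1.0 kcal/mol, is what to expect at ωB97M-V/def2-TZVP: it held in eight of ten or more of these steps.

For this step the sum is 26.5 kcal/mol and the barrier at ωB97M-V/def2-TZVP 25.5 kcal/mol: 1.0 kcal/mol apart, within the allowance.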